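The reacting atoms in `C[C@@H:5](C1CCCC1)[C:4](=O)[CH:9]=[N+:6]=[N-:2]>>C[C@@H:5](C1CCCC1)[CH:9]=[C:4]=O.[N:6]#[N:2]` stand in a short chain: C5, C4, C9, N6, N2. The step drawn here, read from left to right, is a Wolff rearrangement.

What does each of these atoms carry on the left? The reactant is a diazo ketone. C4 is the carbonyl carbon, doubly bonded to its oxygen and singly bonded to C5 and C9. C9 bears one hydrogen and is doubly bonded to N6, which carries the formal positive charge. N6 is doubly bonded to the terminal atom N2, which carries the formal negative charge. C5 is a stereocentre: it bears one hydrogen, a methyl group and a cyclopentyl group, a saturated ring of five carbons, and it is joined to C4.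

Which bonds change? One bond forms and two break. C5-C4 breaks and C5-C9 forms, so the carbon with the methyl and cyclopentyl groups passes from C4 to C9. C9-N6 breaks as well, and N6 and N2 leave as one neutral molecule of dinitrogen.

What is new in the products? C4-C9 rises to a double bond, and C4 keeps its oxygen, so C9, C4 and that oxygen make up a ketene, with C9 now bearing its hydrogen and C5. N6-N2 is a triple bond in the dinitrogen. Neither product carries a formal charge. As drawn, C5 keeps its configuration, with C9 in the place of C4.

Counted from the reactant at its lowest located minimum: electronic energies, gas phase, geometries from B3LYP-D3(BJ)/def2-SVP throughout.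

This step's barrier is 37.4 kcal/mol at M06-2X/def2-TZVP and 33.7 kcal/mol at ωB97M-V/def2-TZVP: it moves by -3.7 kcal/mol. Its class, 97 steps computed alike, has a median of -4.0 kcal/mol for that change, with eight of ten from -4.3 kcal/mol to -3.7 kcal/mol: this step lies at the upper edge of that span. For a next step of this class computed alike: add the class's median to the barrier at M06-2X/def2-TZVP and allow for 0.3 kcal/mol: so near the sum came to the barrier at ωB97M-V/def2-TZVP in eight of ten or more of these steps. Held against this step: the sum, 33.4 kcal/mol, lies 0.3 kcal/mol from the barrier at ωB97M-V/def2-TZVP, 33.7 kcal/mol: inside the allowance.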